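`N#Cc1cccc([C:1]2=[CH:7][C@H:8]3CC[C@@H:2]2[C:6]3=[O:4])c1`

A: On seeing the structures, the forecaster thought of the carbonyl carbon C6 as a one-carbon bridge between C2 and C8.

B: Show me the step.

A: Here it is, with labels on the reacting atoms: `N#Cc1cccc([C:1]2=[CH:7][C@H:8]3CC[C@@H:2]2[C:6]3=[O:4])c1>>N#Cc1cccc([C:1]2=[CH:2]CC[CH:8]=[CH:7]2)c1.[C-:6]#[O+:4]`. The step drawn here, read from left to right, is a cheletropic loss of carbon monoxide from a cyclic ketone to a diene.

B: What can be read off the drawing alone?

A: The reactant is a bridged bicycle with C2 and C8 as its bridgeheads. Three bridges join them: C6 with its oxygen O4, the alkene carbons C1 and C7, and two methylene carbons. C1 bears the cyanophenyl group. C8-C6 and C2-C6 break, and C6 leaves with O4 as carbon monoxide. What stays behind is a six-membered ring. C8-C7 and C1-C2 rise to double bonds, and C7-C1 drops to a single bond. C6-O4 goes from the double bond of the ketone to the triple bond drawn for carbon monoxide.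

B: How would the height of the climb be judged from that?

A: The forecaster reasoned that a bridge spanning an alkene should leave easily. It argued that the C1-C7 double bond would assist the departure, and that a strong carbon-oxygen triple bond and a conjugated diene would supply a large driving force. It concluded that the barrier would be easy to pass.

B: And the two bonds that break?

A: The forecaster reasoned that the cyanophenyl group on C1 would bring a small asymmetry. It expected C2-C6 to be the longer of the two at the transition state.

B: What about the look of the transition state as a whole?

A: The forecaster judged that both bonds would be strongly stretched there; it concluded that the transition state would be central.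

B: Now the calculation. How high is the climb?

A: One convention comes beforehand: barriers are counted from the minimum at the reactant end of the path; unless something else is named they are given in electronic energy, in the gas phase, at PBE0-D3(BJ)/def2-TZVP//B3LYP-D3(BJ)/def2-SVP. For the step as a whole, the calculation gives a 15.2 kcal/mol reaction energy in electronic energy between the minima at the two ends of the path at PBE0-D3(BJ)/def2-TZVP//B3LYP-D3(BJ)/def2-SVP in the gas phase. The step comes out uphill in electronic energy, so at this level the forecaster's guess of a large driving force does not hold. The climb comes out as a 38.4 kcal/mol barrier in electronic energy above the minimum at the reactant end of the path at PBE0-D3(BJ)/def2-TZVP//B3LYP-D3(BJ)/def2-SVP in the gas phase. The blind forecast of 22.0 kcal/mol for the barrier in electronic energy above the minimum at the reactant end of the path at PBE0-D3(BJ)/def2-TZVP//B3LYP-D3(BJ)/def2-SVP in the gas phase was 16.4 kcal/mol too low.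

B: Where do the two bridge bonds begin?

A: The starting structure has C8-C6 measuring 1.55 Å at the reactant end of the path and C2-C6 measuring 1.55 Å.

B: And at the top of the climb?

A: The optimised structure there has C8-C6 measuring 2.18 Å at the transition state. The forecast of 2.10 Å for C8-C6 was 0.08 Å too short, which counts as a hit.

B: The bond to C2?

A: For that bond the computed geometry shows C2-C6 measuring 2.03 Å. The forecast of 2.25 Å for C2-C6 was 0.22 Å too long. Side by side, C2-C6 at the transition state, 2.03 Å, is shorter than C8-C6, 2.18 Å.

B: How far have the other bonds of the ring and the carbonyl moved?

A: A word on terms: by bond order is meant the Wiberg bond order in the IAO basis, by charge the IAO charge, at B3LYP-D3(BJ)/def2-SVP. The carbonyl reaches a bond order of 2.23 for C6-O4 at the transition state. The ring bonds show a bond order of 1.43 for C8-C7, a bond order of 1.32 for C1-C2 and a bond order of 1.35 for C7-C1.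

B: What does the departing carbon carry?

A: Carbon C6 shows a charge of 0.40 e on C6 at the reactant end of the path and a charge of 0.19 e on C6 at the transition state.

B: Back to the bridge bonds, then. How far have they come?

A: In the computed structure, the bond order of C8-C6 at the transition state, 0.35, is smaller than that of C2-C6, 0.44. C8-C6 stands at 62% of its change in bond order at the transition state, and C2-C6 stands at 52% of its change in bond order. The two breaking bonds have made 57% of their change in bond order on average. The blind forecast that the transition state would be central holds: this is a central transition state. With the geometries unchanged, a better level, ωB97M-V/def2-TZVP, gives this step a reaction energy of +5.8 kcal/mol.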